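Two new bonds are needed in `[N-:4]=[N+:7]=[O:2].COC(OC)/[CH:6]=[CH:3]/C>>COC(OC)[C@@H:6]1[O:2][N:7]=[N:4][C@H:3]1C`: O2-C6 and N4-C3. The step drawn here, read from left to right, is a 1,3-dipolar cycloaddition of nitrous oxide to an alkene. The three-atom chain of nitrous oxide runs N4, N7, O2, drawn with two cumulated double bonds, a formal negative charge on the end atom N4 and a formal positive charge on the middle atom N7. O2, the other end, is formally uncharged. The alkene has its double bond between C6 and C3, drawn trans. C6 bears one hydrogen and a carbon that holds two methoxy groups. C3 bears one hydrogen and a methyl group. O2-N7 drops to a single bond, and C6-C3 drops to a single bond. The new ring has five members, O2, N7, N4, C3 and C6, is formally neutral, and has C6 and C3 drawn as stereocentres. Both barriers are electronic energies in the gas phase, counted from the separated molecules, on geometries from B3LYP-D3(BJ)/def2-SVP. Between B3LYP/def2-SVP and B3LYP-D3(BJ)/def2-SVP this step's barrier moves by -5.9 kcal/mol: from 29.0 kcal/mol to 23.1 kcal/mol. The median move among 284 steps of its class computed alike is -5.6 kcal/mol; eight of ten moves range from -6.5 kcal/mol to -4.7 kcal/mol: this step lies inside that span. The class's median added to the barrier at B3LYP/def2-SVP estimates the barrier at B3LYP-D3(BJ)/def2-SVP for a next step computed alike, 0.9 kcal/mol being the allowance: eight of ten or more of the counted steps lay inside. This step's own barriers, 29.0 kcal/mol at B3LYP/def2-SVP and 23.1 kcal/mol at B3LYP-D3(BJ)/def2-SVP, differ by 5.9 kcal/mol; the sum with the median, 23.4 kcal/mol, is 0.3 kcal/mol off, within the allowance. This step is itself among the 284 steps counted.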